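Here is the problem as it is set. We are given the rearrangement `C[O:6][CH2:7][C:9](=O)[NH2:5]>>C[O:6][C:9](=O)[CH2:7][NH2:5]`, a single step from `COCC(N)=O` to `COC(=O)CN`. We are asked how high the barrier is and how long the four changing bonds are at the transition state. On the convention: energies are given in electronic energy with zero-point energy at B97-D3/def2-mSVP in the gas phase, unless something else is named, and a barrier is counted from the reactant as the data set optimised it. The energies at B97-D3/def2-mSVP are those of the data set of Grambow, Pattanaik and Green; the set checked that the motion of the imaginary mode fits the bonds that change and reports no path followed down from the saddle point; bond orders, charges and any energy named at B3LYP-D3(BJ)/def2-SVP are ours, on the data set's geometries. The data set lists this step in the opposite direction: the side told here as the reactant is the one that it lists as the product, and the barrier told here is counted from the data set's own energies of the saddle point and of that side.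

Let us read the drawing. In the reactant the carbonyl carbon C9 carries the amino nitrogen N5, and its neighbour, the methylene carbon C7, carries the methoxy oxygen O6. In the product the two heteroatoms have swapped carbons. So C9-N5 breaks and O6-C7 breaks, while O6-C9 forms and C7-N5 forms. The bond between C7 and C9 stands in both drawings. The four reacting atoms make a ring of four atoms at the saddle point, and the product side is one molecule.

What would we say about the height with nothing but the drawing? The forecaster reasoned that nothing in the reactant assists the swap. It thought the amide nitrogen a poor leaving group, since its lone pair should be shared with the carbonyl group. It thought the ether oxygen a poor nucleophile towards C9, and it reasoned that C7 bears no group that would welcome the incoming nitrogen. The forecaster argued that the carbonyl group should help the oxygen approach, but it judged that the same group should keep the nitrogen in place. The forecaster concluded that a tight four-centre arrangement of partly broken polar bonds would give a barrier of the kind expected for four-centre rearrangements of closed-shell molecules.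

For this case the calculation gives a 94.2 kcal/mol barrier in electronic energy with zero-point energy at B97-D3/def2-mSVP in the gas phase (above the reactant as the data set optimised it). On the height: the blind forecast of 86.0 kcal/mol for the barrier in electronic energy with zero-point energy at B97-D3/def2-mSVP in the gas phase (above the reactant as the data set optimised it) came out 8.2 kcal/mol too low. For the two sides against each other the calculation gives a reaction energy of -7.3 kcal/mol in electronic energy with zero-point energy at B97-D3/def2-mSVP in the gas phase (between the two sides as the data set optimised them). The way back has a reverse barrier of 101.5 kcal/mol in electronic energy with zero-point energy at B97-D3/def2-mSVP in the gas phase (above the product as the data set optimised it).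

Now the geometry. The forecaster assumed the amino ester to be the poorer side, so it expected a late transition state. Its assumption did not hold at this level, where the amino ester is the lower in energy of the two sides as the data set optimised them. It reasoned that the breaking bond at C9 and the forming bond at C9 should both be strongly stretched. It expected the bond to nitrogen to be the longer of the two, since that bond would have to give up the amide stabilisation.

For reference, the calculation gives C9-N5 at 1.38 Å in the reactant as the data set optimised it and O6-C7 at 1.40 Å. On the other side it gives O6-C9 at 1.36 Å in the product as the data set optimised it and C7-N5 at 1.46 Å. The saddle point shows 1.98 Å for C9-N5 and 1.94 Å for O6-C7 and 2.26 Å for O6-C9 and 1.84 Å for C7-N5 at the transition state. On the breaking bond at C9: the forecast of 2.05 Å for C9-N5 came out 0.07 Å too long, which counts as a hit. On the forming bond at C9: the forecast of 1.95 Å for O6-C9 came out 0.31 Å too short. The guess that C9-N5 would be longer than O6-C9 did not hold. For the oxygen between its two carbons, O6-C9 at the transition state, 2.26 Å, is longer than O6-C7, 1.94 Å.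

How far has each bond changed in that one picture? A word on terms: by bond order is meant the Wiberg bond order in the IAO basis, by charge the IAO charge, at B3LYP-D3(BJ)/def2-SVP on the data set's geometries. For the two breaking bonds, the bond order of C9-N5 at the transition state, 0.34, and that of O6-C7, 0.35, are about the same. For the two forming bonds, the bond order of C7-N5 at the transition state, 0.57, is larger than that of O6-C9, 0.14. In shares of change, C9-N5 has made 74% of its change in bond order at the transition state, and O6-C9 has made 12% of its change in bond order. For the other pair, O6-C7 has made 66% of its change in bond order, and C7-N5 has made 54% of its change in bond order. Over the whole ring, on average the four forming and breaking bonds stand at 51% of their change in bond order, and the transition state is central. That is earlier than the forecaster expected.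

Where does the charge sit? In the reactant we have O6 with a charge of -0.36 e in the reactant as the data set optimised it and C9 with a charge of 0.43 e. At the saddle point the calculation gives O6 with a charge of -0.61 e at the transition state and C9 with a charge of 0.57 e.

Answer: a barrier of 94.2 kcal/mol in electronic energy with zero-point energy at B97-D3/def2-mSVP in the gas phase (above the reactant as the data set optimised it); C9-N5 at 1.98 Å and O6-C7 at 1.94 Å and O6-C9 at 2.26 Å and C7-N5 at 1.84 Å at the transition state.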